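`[CH:1]#[N+:5][CH2-:9].C1COC([C:4]#[N:2])O1>>C1COC([C:4]2=[N:2][CH2:9][N:5]=[CH:1]2)O1`

`[CH:1]#[N+:5][CH2-:9].FC(F)(F)[C:4]#[N:2]>>FC(F)(F)[C:4]1=[N:2][CH2:9][N:5]=[CH:1]1`

The pair shown is made of two reactions of a single class: from left to right as drawn, a 1,3-dipolar cycloaddition of a nitrile ylide to a cyano group each time.

Both the 1,3-dioxolan-2-yl member and the trifluoromethyl member start from one shared partner, the nitrile ylide `[CH:1]#[N+:5][CH2-:9]`, with carbon C1 at one end, N5 in the middle and the methylene carbon C9 at the other. Its formal plus charge stands on N5, its formal minus charge on C9. The second molecule on each left-hand side carries a cyano group, with C4 triple-bonded to N2: `[N:2]#[C:4]C1OCCO1` in the 1,3-dioxolan-2-yl member, `[N:2]#[C:4]C(F)(F)F` in the trifluoromethyl member. Each right-hand side is one uncharged molecule with a new five-membered ring: `[CH:1]1=[N:5][CH2:9][N:2]=[C:4]1C1OCCO1` for the 1,3-dioxolan-2-yl member, `FC(F)(F)[C:4]1=[N:2][CH2:9][N:5]=[CH:1]1` for the trifluoromethyl member. The ring runs C4, N2, C9, N5, C1 and back to C4. The right-hand side has two bonds that the left-hand side lacks, C1-C4 and C9-N2. No bond is gone outright, but C4-N2 is drawn double on the right-hand side, and the triple bond of the ylide appears there as a carbon-nitrogen double bond. The one group changed is the substituent on C4: the 1,3-dioxolan-2-yl member carries a five-membered ring with two oxygens, bonded through the carbon between them, and the trifluoromethyl member carries a carbon with three fluorines. On each side this group sits directly on C4, an atom whose bonds change: on the left-hand side as the cyano carbon, on the right-hand side as the ring atom bearing C1-C4 and C4-N2.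

Which member has the lower, that is the more negative, reaction energy is said only for differences above 1.0 kcal/mol; a reaction energy is, for both members, the difference between the separate, relaxed molecules of the two sides, left-hand side subtracted from right-hand side; at neither level is a structure relaxed again: reactants and products stand as optimised at B3LYP-D3(BJ)/def2-SVP; the reaction energies compared are electronic ones, for the gas phase.

For the reaction energy at B3LYP/def2-SVP the calculation returns -60.4 kcal/mol for the 1,3-dioxolan-2-yl member and -66.0 kcal/mol for the trifluoromethyl member; the trifluoromethyl member's reaction energy is the lower of the two, by 5.6 kcal/mol.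

The reaction energies at B3LYP-D3(BJ)/def2-SVP are -64.8 kcal/mol (the 1,3-dioxolan-2-yl member) and -70.2 kcal/mol (the trifluoromethyl member); the difference comes to 5.4 kcal/mol, and the lower value belongs to the trifluoromethyl member.

Run the trifluoromethyl member's reaction forwards and the 1,3-dioxolan-2-yl member's backwards, on paper: the energy of that exchange is the trifluoromethyl member's reaction energy less the 1,3-dioxolan-2-yl member's.

The step from B3LYP/def2-SVP to B3LYP-D3(BJ)/def2-SVP changes the reaction energy of the 1,3-dioxolan-2-yl member by -4.4 kcal/mol and that of the trifluoromethyl member by -4.2 kcal/mol; the difference between the two changes by 0.2 kcal/mol, from -5.6 kcal/mol to -5.4 kcal/mol.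

In this class, where 38 pairs of 30 reactions are counted, the median shift of a reaction energy is 6.1 kcal/mol in size, the median change of a difference 0.9 kcal/mol; eight in ten differences change by 1.8 kcal/mol or less; a lower member can be named at B3LYP/def2-SVP in 31 pairs: at B3LYP-D3(BJ)/def2-SVP the same member is lower in 21, the other in 1, and the call is too close in 9; this pair was itself counted.

If a further pair from the class is to be judged, take the difference as it stands at B3LYP/def2-SVP and use that value at B3LYP-D3(BJ)/def2-SVP: eight pairs out of ten stay within 1.8 kcal/mol; of the 31 ranked pairs the ranking survives in 21; single reaction energies are shifted at least twice as much, 6.1 kcal/mol against 0.9 kcal/mol in the median; the 1.8 kcal/mol reflects how the differences scatter, not how accurate either level is.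

Carried over unchanged, this pair's difference would be off by 0.2 kcal/mol, within the 1.8 kcal/mol allowed; at B3LYP/def2-SVP as at B3LYP-D3(BJ)/def2-SVP, the lower reaction energy belongs to the trifluoromethyl member.

How often such an estimate holds was counted on some computed cases of the class; for further cases it may hold less often.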